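Student: When `[CH2-][N+]#Cc1ccc(F)cc1` meets `C#CB(OC)OC`, which way round do the two molecules join?

Tutor: Let us begin with the drawings and see what sits on each reacting atom. In `Fc1ccc([C:1]#[N+:2][CH2-:6])cc1` the fluorophenyl ring sits on C1, C1 is bonded to N2, and N2 carries C6, a methylene end with two hydrogens and no further group. In `COB(OC)[C:4]#[CH:8]` the boron with its two methoxy groups sits on C4, and C8, at the other end of the triple bond, carries one hydrogen. C1 and C4 are the substituted carbons, and C8 is the unsubstituted carbon of the alkyne.

Two bonds form on either path, and the atoms can pair in two ways. On the substituted carbon at substituted carbon path, C1 meets C4 and C6 meets C8: `Fc1ccc([C:1]#[N+:2][CH2-:6])cc1.COB(OC)[C:4]#[CH:8]>>COB(OC)[C:4]1=[CH:8][CH2:6][N:2]=[C:1]1c1ccc(F)cc1`. On the substituted carbon at unsubstituted carbon path, C1 meets C8 and C6 meets C4: `Fc1ccc([C:1]#[N+:2][CH2-:6])cc1.COB(OC)[C:4]#[CH:8]>>COB(OC)[C:4]1=[CH:8][C:1](c2ccc(F)cc2)=[N:2][CH2:6]1`. Both products hold a five-membered ring with one nitrogen in it. Both paths also share their starting molecules, and on both the triple bonds C4-C8 and C1-N2 are drawn as double bonds in the product. The difference lies in the arrangement. In `COB(OC)C1=CCN=C1c1ccc(F)cc1` the boron and the fluorophenyl ring stand on neighbouring ring carbons, whereas in `COB(OC)C1=CC(c2ccc(F)cc2)=NC1` a ring carbon bearing a hydrogen lies between them.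

That leaves several open questions. How long is each new bond at the transition state? Is the shorter one the same bond on both paths? How high is each barrier? Do the two products differ in energy? And how do the charges on the reacting carbons compare? One word on terms for what comes: the bond orders are of Wiberg's kind, in the IAO basis and the charges are IAO charges, at B3LYP-D3(BJ)/def2-SVP.

Take the path to `COB(OC)[C:4]1=[CH:8][CH2:6][N:2]=[C:1]1c1ccc(F)cc1`. Which of its two new bonds is the shorter at the saddle point? C1-C4 at the transition state of the substituted carbon at substituted carbon path, 2.65 Å, is longer than C6-C8, 2.25 Å. The alkyne carbons there show C4 with a charge of -0.15 e at the transition state of the substituted carbon at substituted carbon path and C8 with a charge of -0.22 e.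

Now ask the same of the path to `COB(OC)[C:4]1=[CH:8][C:1](c2ccc(F)cc2)=[N:2][CH2:6]1`. C1-C8 at the transition state of the substituted carbon at unsubstituted carbon path, 2.32 Å, is shorter than C6-C4, 2.75 Å. Its alkyne carbons show C4 with a charge of -0.19 e at the transition state of the substituted carbon at unsubstituted carbon path and C8 with a charge of -0.20 e.

Where do these saddle points stand along their paths? The transition state is early in both paths.

How high, then, are the barriers? For the energies, read every energy as electronic energy at ωB97M-V/def2-TZVP on geometries from B3LYP-D3(BJ)/def2-SVP in the gas phase unless the sentence names something else, and every barrier as measured from the separated molecules. Now the two paths side by side: from the substituted carbon at substituted carbon path to the substituted carbon at unsubstituted carbon path the barrier in electronic energy above the separated molecules at ωB97M-V/def2-TZVP//B3LYP-D3(BJ)/def2-SVP in the gas phase goes up by 2.1 kcal/mol, from 1.3 kcal/mol to 3.4 kcal/mol. In the calculation, the substituted carbon at substituted carbon path is favoured over the substituted carbon at unsubstituted carbon path, of the paths computed. For the same pair of transition states, the barrier in electronic energy above the separated molecules at B3LYP-D3(BJ)/def2-SVP in the gas phase on the substituted carbon at substituted carbon path, -3.0 kcal/mol, is lower than that on the substituted carbon at unsubstituted carbon path, -0.4 kcal/mol.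

The products come next, with their two arrangements of ring substituents: the reaction energy in electronic energy between the separate, relaxed molecules of the two sides at ωB97M-V/def2-TZVP//B3LYP-D3(BJ)/def2-SVP in the gas phase on the substituted carbon at substituted carbon path, -91.0 kcal/mol, and that on the substituted carbon at unsubstituted carbon path, -91.5 kcal/mol, are about the same.

What sets the two transition states apart? Start at the carbon that holds the fluorophenyl ring on both paths: the charge on C1 at the transition state of the substituted carbon at substituted carbon path, 0.04 e, and that at the transition state of the substituted carbon at unsubstituted carbon path, 0.05 e, are about the same. Next comes the methylene end, the atom bonded to N2: the charge on C6 at the transition state of the substituted carbon at unsubstituted carbon path, -0.24 e, is more negative than that at the transition state of the substituted carbon at substituted carbon path, -0.20 e.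

Does the barrier go along with the charge on C6 at the transition state?

In this pair the lower barrier in electronic energy above the separated molecules at ωB97M-V/def2-TZVP//B3LYP-D3(BJ)/def2-SVP in the gas phase goes with the less negative charge on C6 at the transition state.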